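`O=c1c2nccnc2ncn1C[C:7](C[C@@H]1CCCCN1)=[O:5].[IrH+:3]1<-2<-3<-4<-5(<-[cH]6[cH]2[cH]5[cH]4[cH-]63)<-[NH2:4]CC[N:1]1S(=O)(C)=O`

Begin with what stays the same on both sides: the pyrazine ring fused to the pyrimidinone ring, the piperidine ring with its stereocentre, and the two methylene carbons that tie these rings to C7. Here is the step, a ketone meeting an iridium hydride: `O=c1c2nccnc2ncn1C[C:7](C[C@@H]1CCCCN1)=[O:5].[IrH+:3]1<-2<-3<-4<-5(<-[cH]6[cH]2[cH]5[cH]4[cH-]63)<-[NH2:4]CC[N:1]1S(=O)(C)=O>>O=c1c2nccnc2ncn1C[C@H:7](C[C@@H]1CCCCN1)[OH:5].[Ir+:3]<-1<-2<-3<-45([NH:4]CC[N:1]5S(C)(=O)=O)<-[cH]5[cH]1[cH-]2[cH]4[cH]35`. As drawn, the step is a transfer of two hydrogens, one from iridium and one from nitrogen, to a carbonyl group. C7 is the ketone carbon, bonded to O5, and one of its methylene neighbours leads to a nitrogen of the pyrimidinone ring, the other to the carbon beside the piperidine nitrogen. Both energies and geometries are those of a neural network potential named OrbMol v2. What sits on the metal? The ligands on Ir3 at the start include cyclopentadienyl and a mesylated ethylenediamine, and H3 is bonded to Ir3 as well. N1 holds the sulfonyl group, and N4 carries two hydrogens, H4 among them. Which atoms move? As the drawing has it, C7-H3 and O5-H4 form, and Ir3-H3 and N4-H4 break. In the end drawing, C7 holds a defined configuration, and N4 keeps its other hydrogen. What about the overall charge? The charges drawn on the metal and on its ring cancel, and the complex is neutral. And the partners? At the start and at the end the two molecules form one complex.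

What does the drawing leave open? How far has each hydrogen travelled at the transition state, what happens to the carbonyl and the chelate, and what does the journey cost? Follow the metal hydrogen first. In the starting form Ir3-H3 is 1.59 Å, at the top of the barrier 1.87 Å. Now turn to the nitrogen hydrogen. N4-H4 goes from 1.02 Å in the starting form to 1.22 Å at the top of the barrier. At the transition state the hydride lies nearer to carbon than to the metal but still bridges both, and the proton is on the move. Where do the two hydrogens settle? C7-H3 moves from 1.26 Å at the top of the barrier to 1.10 Å in the final form. O5-H4 is 0.98 Å in the final form. The saddle-point length of O5-H4 is left out, as the method fixes it less well. Does H4 travel in a straight run between N4 and O5? The angle N4-H4-O5 measures 165° at the top of the barrier. What of the carbonyl? O5-C7 reads 1.32 Å at the top of the barrier, against 1.21 Å in the starting form and 1.41 Å in the final form. And the chelate around the metal? Ir3-N4 is 2.08 Å at the top of the barrier, against 2.13 Å in the starting form and 1.97 Å in the final form, and at the top of the barrier Ir3-N1 reads 2.06 Å; it is 2.11 Å in the starting form and 1.99 Å in the final form.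

Now the cost. OrbMol v2 aims to copy ωB97M-V/def2-TZVPD; a small network trained at this level on like steps corrected its electronic energies. Zero-point energy is left out of the electronic energies, while a hydrogen moves in this step. The zero is the starting minimum, with gas-phase electronic energy. The step demands a climb of 29.0 kcal/mol to the saddle point. Just one starting conformer and arrangement of the partners was followed. Counted from the start, the final form is 11.9 kcal/mol higher. From there you pay 17.1 kcal/mol for the reverse step. The earlier and later steps of the cycle were not calculated.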